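`C[N:3]([C:1](OCC#N)=[O:4])[Si:9](C)(C)C`

Let us start with what sits on the reacting atoms; you can read all of it off the drawing. Nitrogen N3 carries three groups: a methyl group, a trimethylsilyl group attached through Si9, and the carbonyl carbon C1. That carbon holds O4 as its carbonyl oxygen, and its third partner is a second oxygen, which leads on through a methylene group to a cyano group. Here is the step: `C[N:3]([C:1](OCC#N)=[O:4])[Si:9](C)(C)C>>C/[N:3]=[C:1](\OCC#N)[O:4][Si:9](C)(C)C`. As drawn, from left to right, this step is a 1,3-shift of a silyl group from nitrogen to oxygen.

What is the molecule on the left? It is a carbamate. C1 stands between N3, O4 and the oxygen of the cyanomethoxy group, and its double bond goes to O4. Si9 bears three methyl groups, and its fourth bond goes to N3.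

And the molecule on the right? It is an isomer of the first, built from the same atoms. C1 now has its double bond to N3, while O4 is singly bonded to C1 and carries the trimethylsilyl group. N3 has only two neighbours left, its methyl group and C1.

So which bonds change? Look at silicon. Si9-O4 forms. Si9-N3 breaks. That gives you one new bond and one lost bond, both at the same silicon atom. Now look at the carbon. N3-C1 rises to a double bond. C1-O4 drops to a single bond. All four changes lie among just four atoms: Si9, N3, C1 and O4.

What stays as it was? Compare the two sides and you find the methyl group on N3 in both. The three methyl groups on Si9 appear in both as well. The cyanomethoxy group stays on C1 throughout, and between C1 and the cyano group stand two atoms, the oxygen and the methylene carbon.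

You now have the whole change as drawn. How far have the bonds at silicon come when the path reaches its saddle point, and where does this step stand among others of its class?

Counted from the minimum at the reactant end of the path, the energies are electronic, at B3LYP-D3(BJ)/def2-SVP in the gas phase; how far a bond has come is measured by the share made of its change in Wiberg bond order from end to end of the path. 25.7 kcal/mol is the barrier, +10.4 kcal/mol the reaction energy. The saddle point has Si9-O4 at 2.01 Å (bond order 0.38) and Si9-N3 at 2.08 Å (bond order 0.42). 51%: so far, on the mean, the two forming and breaking bonds have come at the saddle point; over 46 steps of the class, computed alike, the median is 51%, and the middle eight tenths run from 48% to 55%: this step lies inside that span. Of these steps the half with a reaction energy of +9.2 kcal/mol or under has its saddle points at a median of 49%, the other half at 53%: in this class the bonds have come less far at the saddle points of the less uphill steps; this step is of the more uphill half. Its class beside two others computed alike, in the order of their median reaction energies; each gives that median and the median of how far the bonds have come at the saddle points: 67 steps of the kind an allylboration of an aldehyde: -36.4 kcal/mol, 38%; 37 steps of the kind a transfer of two hydrogens from formic acid to an imine, drawn as one step: -17.3 kcal/mol, 50%; this step's own class, 46 steps: +9.2 kcal/mol, 51%.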